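What the forecaster could see was the structures, the bonds that change, the level of theory, the medium and what was asked; it saw no number from the calculation. The step as drawn is this: `C1(C)([C@H]2[C@@](C)([CH:8][C:9](C(O)=O)=[CH:1]C2)CCC1)C.C(#N)[CH:5]=[CH2:4]>>C[C@@]12[C@@H](C[CH:1]=[C:9](C(=O)O)[C@H:8]2[CH2:4][CH:5]C#N)C(C)(CCC1)C`. The drawing shows an attack of a carbon radical on an alkene with an acceptor group.

The substrate has two fused six-membered rings and a carboxylic acid on C9, and as drawn C9 is double-bonded to C1. C8 carries the unpaired electron and lies between C9 and a ring-fusion carbon bearing a methyl group. One bond forms, C8-C4, to the methylene end of the acrylonitrile. C4-C5 becomes single, so the radical carbon of the product is C5, which bears the cyano group.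

The forecaster pictured a fairly stable and not very reactive allyl radical spread over C8, C9 and C1. The new bond would cost that delocalisation, and the cyano group on C5 would regain only part of it. The barrier should therefore exceed that of a simple alkyl radical. The carboxylic acid should offer little direct stabilisation, and its inductive pull should weaken the polar match with the acrylonitrile a little. The forecaster judged the angular methyl group next to C8 to count for more, and it reasoned that attack at the terminal C4 would limit that penalty but still raise the barrier. Dispersion and dipolar attraction between the bound partners should be largely lost at the transition state, which should raise the number further. From these points the forecaster inferred a single figure for the barrier. The forecaster reasoned that the stabilised radical would make the addition less exothermic, and that this would put the transition state somewhat later than for a reactive alkyl radical. From that the forecaster inferred a length for the forming bond.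

Both geometries and energies were obtained with a neural network potential named OrbMol v2. Throughout, the measure is gas-phase electronic energy, from the complex of the two partners.

For the addition the computation finds a barrier of 11.5 kcal/mol. The blind guess of 12.0 kcal/mol for the barrier lies 0.5 kcal/mol over the calculated value. The same step comes with a -13.6 kcal/mol reaction energy from the first minimum to the last. Just one starting conformer and arrangement of the partners was followed.

The geometry comes next, one picture at a time, beginning with the bonds beside the new one. The optimised structures show C4-C5 measuring 1.33 Å in the path's first minimum, a C9-C8 distance of 1.38 Å in the path's first minimum and a C1-C9 distance of 1.38 Å at the reactant end of the path. Next come a C4-C5 distance of 1.37 Å in the transition structure, a C9-C8 distance of 1.44 Å at the transition state and a C1-C9 distance of 1.35 Å at the saddle point. Then come a C4-C5 distance of 1.49 Å at the path's end, a C9-C8 distance of 1.51 Å at the path's product end and a C1-C9 distance of 1.33 Å at the path's product end.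

That leaves the new bond, for which the computed structures have C8-C4 of length 1.56 Å at the end of the path and a C8-C4 distance of 2.18 Å at the transition state. The forecast of 2.25 Å for C8-C4 is 0.07 Å longer than the calculated value. The potential was trained to match ωB97M-V with def2-TZVPD.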